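Reading `C[c:5]1[n:6][n:9][cH:8][n:2][n:10]1.C[C:3]#[C:4]Br>>C[C@:5]12[N:6]=[N:9][C@H:8]([N:2]=[N:10]1)[C:3](C)=[C:4]2Br` from left to right, two bonds have to be made: C5-C4 forms and C8-C3 forms. No bond has to break outright. The six-membered ring on the left holds four nitrogens and two carbons, with C5 and C8 opposite each other. C5 carries a methyl group and C8 a hydrogen. In the alkyne, C4 carries the bromine and C3 a methyl group. Across the ring, C5-N6, N9-C8, N2-C8 and C5-N10 each drop to a single bond, N6-N9 and N10-N2 each rise to a double bond, and C4-C3 drops to a double bond. On the right, C5 and C8 are tied by three bridges of two atoms each. The step drawn here, read from left to right, is a Diels-Alder reaction of an azine with an alkyne.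

How high is the barrier on the way to that bridged product, and how much does the number depend on the level of theory? The saddle point and the minima on both sides were optimised at B3LYP-D3(BJ)/def2-SVP in the gas phase, and each other level here is a single-point energy on those structures. For what comes next, unless the sentence names something else, read every energy as electronic energy at B3LYP-D3(BJ)/def2-SVP in the gas phase and every barrier as measured from the separated molecules.

Take the differences level by level. Start with a change of basis set alone: set against B3LYP-D3(BJ)/def2-SVP, B3LYP-D3(BJ)/def2-TZVP//B3LYP-D3(BJ)/def2-SVP raises the barrier, counted from the separated molecules, by 2.3 kcal/mol; both barriers are in electronic energy in the gas phase. Two levels share another basis set, and the first of them is next: set against B3LYP-D3(BJ)/def2-SVP, B3LYP/6-31G(d)//B3LYP-D3(BJ)/def2-SVP raises the barrier, counted from the separated molecules, by 8.8 kcal/mol (this shift includes the effect of dropping the dispersion correction); both barriers are in electronic energy in the gas phase. The second of that pair comes now: set against B3LYP-D3(BJ)/def2-SVP, M06-2X/6-31G(d)//B3LYP-D3(BJ)/def2-SVP raises the barrier, counted from the separated molecules, by 2.0 kcal/mol; both barriers are in electronic energy in the gas phase. Two further levels use the basis set of the opening change. With the first of these, set against B3LYP-D3(BJ)/def2-SVP, ωB97X-D/def2-TZVP//B3LYP-D3(BJ)/def2-SVP raises the barrier, counted from the separated molecules, by 7.4 kcal/mol; both barriers are in electronic energy in the gas phase. With the second, set against B3LYP-D3(BJ)/def2-SVP, ωB97M-V/def2-TZVP//B3LYP-D3(BJ)/def2-SVP raises the barrier, counted from the separated molecules, by 4.3 kcal/mol; both barriers are in electronic energy in the gas phase.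

Now the barriers, in that same order. The reference for those differences is a barrier of 15.9 kcal/mol at B3LYP-D3(BJ)/def2-SVP in the gas phase, in electronic energy, above the separated molecules. With the change of basis set alone, the saddle point carries a barrier of 18.2 kcal/mol at B3LYP-D3(BJ)/def2-TZVP//B3LYP-D3(BJ)/def2-SVP in the gas phase, in electronic energy, above the separated molecules. The pair sharing the other basis set assigns it a barrier of 24.7 kcal/mol at B3LYP/6-31G(d)//B3LYP-D3(BJ)/def2-SVP in the gas phase, in electronic energy, above the separated molecules, and then a barrier of 17.9 kcal/mol at M06-2X/6-31G(d)//B3LYP-D3(BJ)/def2-SVP in the gas phase, in electronic energy, above the separated molecules. The remaining two levels give a barrier of 23.3 kcal/mol at ωB97X-D/def2-TZVP//B3LYP-D3(BJ)/def2-SVP in the gas phase, in electronic energy, above the separated molecules, and then a barrier of 20.2 kcal/mol at ωB97M-V/def2-TZVP//B3LYP-D3(BJ)/def2-SVP in the gas phase, in electronic energy, above the separated molecules.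

Now the two ends of the step, in the same order. The step has a reaction energy of -43.4 kcal/mol at B3LYP-D3(BJ)/def2-SVP in the gas phase, in electronic energy, between the separate, relaxed molecules of the two sides. With the change of basis set alone it has a reaction energy of -39.0 kcal/mol at B3LYP-D3(BJ)/def2-TZVP//B3LYP-D3(BJ)/def2-SVP in the gas phase, in electronic energy, between the separate, relaxed molecules of the two sides. The pair sharing the other basis set gives a reaction energy of -36.1 kcal/mol at B3LYP/6-31G(d)//B3LYP-D3(BJ)/def2-SVP in the gas phase, in electronic energy, between the separate, relaxed molecules of the two sides, and then a reaction energy of -46.4 kcal/mol at M06-2X/6-31G(d)//B3LYP-D3(BJ)/def2-SVP in the gas phase, in electronic energy, between the separate, relaxed molecules of the two sides. The remaining two levels give a reaction energy of -40.3 kcal/mol at ωB97X-D/def2-TZVP//B3LYP-D3(BJ)/def2-SVP in the gas phase, in electronic energy, between the separate, relaxed molecules of the two sides, and then a reaction energy of -43.7 kcal/mol at ωB97M-V/def2-TZVP//B3LYP-D3(BJ)/def2-SVP in the gas phase, in electronic energy, between the separate, relaxed molecules of the two sides.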